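The structures of this case, `C=C[N:1]=[N+:8]=[N-:2].C[C:9]#[C:6]c1cccnc1>>C=C[n:1]1[n:8][n:2][c:6](-c2cccnc2)[c:9]1C`, put a vinyl group on N1 of the azide, a methyl group on C9 of the alkyne and a pyridine ring on C6. As drawn, from left to right, this step is a 1,3-dipolar cycloaddition of an azide to an alkyne.

The azide chain runs N1, N8, N2. As drawn, N1 is double-bonded to N8, which bears a formal positive charge, and N8 is double-bonded to the terminal N2, which bears a formal negative charge. C9 and C6 share a triple bond, and neither of these two carbons carries a hydrogen. The pyridine ring is attached to C6 through a ring carbon separated from the ring nitrogen by one further carbon. The product is a neutral molecule with a ring of five atoms, in the sequence N1, N8, N2, C6, C9. Two bonds are new on the product side: N1-C9 and N2-C6. No bond between the labelled atoms is gone: N1-N8, N8-N2 and C9-C6 are all bonds of the new ring, and the formal charges on N8 and N2 are absent from the product. The new connections place the vinyl and methyl groups on neighbouring ring atoms, N1 and C9, while the pyridine ring stands on C6, the ring neighbour of N2.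

A reaction energy is the difference between the separate, relaxed molecules of the two sides; the comparison is of electronic energies in the gas phase; only the level of the energy changes: the geometries are those of B3LYP-D3(BJ)/def2-SVP. At B3LYP-D3(BJ)/def2-SVP this step's reaction energy is -69.6 kcal/mol; at B3LYP-D3(BJ)/def2-TZVP it is -62.0 kcal/mol; that is a shift of +7.6 kcal/mol. Over 427 counted steps of this class, shifts run from +7.1 kcal/mol to +9.3 kcal/mol in eight cases of ten, with a median of +8.2 kcal/mol; this step, one of those counted, lies inside that span. For a further step in this class, the estimate of the reaction energy at B3LYP-D3(BJ)/def2-TZVP is the value at B3LYP-D3(BJ)/def2-SVP plus 8.2 kcal/mol, allowing 1.1 kcal/mol, that span's farthest reach from its median; the margin tells how well the one level can stand in for the other in this class, not how accurate either is. On this step: -69.6 kcal/mol plus 8.2 kcal/mol gives -61.4 kcal/mol; at B3LYP-D3(BJ)/def2-TZVP the calculation gives -62.0 kcal/mol; the difference, 0.6 kcal/mol, is inside the margin.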